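The forecaster had the structures, the bonds that change, the level, the medium and the question. It had no number of the calculation. So I look at the drawing, as it did. The drawing is this: `[O:9]=[C:8](N(C[C@@H](C)O)CC(N1[C@@H](c2c(CC1)cccc2F)c1ccccc1)=O)[O:1][C:3](C)(C)[CH3:6]>>C1N([C@H](c2ccccc2)c2c(cccc2C1)F)C(CN(C[C@H](O)C)[C:8](=[O:1])[OH:9])=O.[C:3](C)(=[CH2:6])C`

This is a loss of isobutene from a tert-butyl carbamate.

I read it off, one atom at a time. C8 carries O9, O1 and a nitrogen. O1 joins C8 to C3. C3 carries three methyl groups, and C6 is one of them. H6 is bonded to C6. On the right, the former H6 is bonded to O9. So O9-H6 forms, O1-C3 breaks and C6-H6 breaks. C8-O1 becomes a double bond. C8-O9 becomes a single bond. C3-C6 rises to a double bond. The hydroxyl group, the amide and the rings are drawn alike on the two sides.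

Now the reasoning from those structures. The forecaster reasoned that O1-C3 would stretch well ahead of the transfer of H6. It pictured a tight ion pair at the saddle point. That pair would hold a cation-like tert-butyl fragment beside a carbamate-like anion. The forecaster thought the three alkyl groups on C3 would stabilize the positive charge. It reasoned that the nitrogen lone pair would make O9 more basic. That should lower the barrier slightly. The forecaster judged the remote amide, the aryl rings and the fluorine too far away to matter much. It reasoned that the charge separation would find no support in the gas phase. From these points the forecaster inferred its figure for the barrier. The forecaster expected O1-C3 to be strongly elongated since the heterolysis would be far advanced. It expected C6-H6 to be stretched with H6 roughly between C6 and O9.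

I turn to the calculation and to the energy.

OrbMol v2 (a neural network potential) gave both geometries and energies. The potential was trained to match ωB97M-V with def2-TZVPD. A small network trained on related steps at the potential's target DFT level corrected the electronic energies. Gas-phase electronic energy is meant, measured from the minimum at the start of the path.

How high is the climb? The computation returns a barrier that comes to 40.4 kcal/mol. The blind guess of 39.0 kcal/mol for the barrier proved 1.4 kcal/mol too low. The path was followed from a single initial conformer.

For the step as a whole I note a reaction energy that comes to 9.2 kcal/mol between the path's two minima, with the products together as one complex.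

Now the saddle point, one bond at a time. I need a meaning for bond order. Bond orders are of Wiberg's kind, by GFN2-xTB. Around C8 and C3 I find a C8-O9 bond order of 1.35 in the transition state, a C8-O1 bond order of 1.38 and a C3-C6 bond order of 1.36. The bonds drawn as forming or breaking carry an O9-H6 bond order of 0.29, an O1-C3 bond order of 0.24 and a C6-H6 bond order of 0.54.

Lengths next. At O9 I set an O9-H6 distance of 1.38 Å at the saddle beside O9-H6 at 0.98 Å at the product end of the path.

At C3 I set an O1-C3 distance of 1.46 Å at the path's reactant end beside O1-C3 of length 2.14 Å at the transition state. The forecast of 2.35 Å for O1-C3 ended up 0.21 Å too long.

At C6 I set a C6-H6 distance of 1.09 Å in the path's first minimum beside a C6-H6 separation of 1.26 Å in the transition structure. The forecast of 1.30 Å for C6-H6 was 0.04 Å too long. Zero-point energy is missing from the electronic energies, and a hydrogen moves in this step.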